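Two bonds have to be made in `[CH:9]#[N+:2][S-:3].FC(F)(F)Oc1cccc([CH:8]=[O:1])c1>>FC(F)(F)Oc1cccc([C@@H:8]2[CH:9]=[N:2][S:3][O:1]2)c1`: C9-C8 and S3-O1. Nothing is drawn as breaking outright. C8-O1 drops to a single bond, and C9-N2 is drawn triple on the left and double on the right. On one side stands the three-atom chain `[CH:9]#[N+:2][S-:3]`, with a plus charge on N2 and a minus charge on S3. On the other stands the aldehyde `[O:1]=[CH:8]c1cccc(OC(F)(F)F)c1`, whose C8 is attached to a benzene ring that also carries a trifluoromethoxy group. The product `FC(F)(F)Oc1cccc([C@@H]2C=NSO2)c1` carries a five-membered ring.

The step drawn here, read from left to right, is a 1,3-dipolar cycloaddition of a nitrile sulfide to a carbonyl group. This way round is computed here as a rival to the other one; whether partners of these two kinds take it in an experiment is not said here.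

For a chemist planning this step, the questions are plain. How high is the climb from the complex of the two partners to the saddle point? How far does that one number move when the kind of energy changes, when the functional changes, and when a solvent is switched on?

Unless something else is named, an energy here is an electronic energy at ωB97M-V/def2-TZVP on geometries from B3LYP-D3(BJ)/def2-SVP in the gas phase, and a barrier is counted from the complex of the two partners. The saddle point of this step comes with a barrier of 21.6 kcal/mol in electronic energy above the complex of the two partners at ωB97M-V/def2-TZVP//B3LYP-D3(BJ)/def2-SVP in the gas phase.

Now keep the same saddle point and change only what is counted. With zero-point energy included, the calculation has a barrier of 22.4 kcal/mol in electronic energy with zero-point energy above the complex of the two partners at ωB97M-V/def2-TZVP//B3LYP-D3(BJ)/def2-SVP in the gas phase. Enthalpy brings a barrier of 21.1 kcal/mol in enthalpy above the complex of the two partners at ωB97M-V/def2-TZVP//B3LYP-D3(BJ)/def2-SVP in the gas phase. Free energy in its plain harmonic form brings a barrier of 25.0 kcal/mol in free energy (harmonic, 1 atm) above the complex of the two partners at ωB97M-V/def2-TZVP//B3LYP-D3(BJ)/def2-SVP in the gas phase. The treatment of low modes after Grimme gives each vibration an entropy between that of a harmonic oscillator and that of a free rotor, the softer the vibration, the closer to the rotor, and it leaves zero-point energy and enthalpy harmonic. Used on this saddle point, that treatment yields a barrier of 24.0 kcal/mol in free energy (low modes after Grimme, 1 atm) above the complex of the two partners at ωB97M-V/def2-TZVP//B3LYP-D3(BJ)/def2-SVP in the gas phase. The standard state is the last thing to change here. The harmonic treatment then gives a barrier of 25.0 kcal/mol in free energy (harmonic, 1 M) above the complex of the two partners at ωB97M-V/def2-TZVP//B3LYP-D3(BJ)/def2-SVP in the gas phase. The low-mode treatment then gives a barrier of 24.0 kcal/mol in free energy (low modes after Grimme, 1 M) above the complex of the two partners at ωB97M-V/def2-TZVP//B3LYP-D3(BJ)/def2-SVP in the gas phase.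

Next, the geometries stay put and the functional and basis set change. On the geometries optimised at B3LYP-D3(BJ)/def2-SVP, the saddle point's and those of the minima on both sides, the barrier in electronic energy above the complex of the two partners in the gas phase comes to 19.8 kcal/mol at B3LYP-D3(BJ)/def2-SVP, 17.2 kcal/mol at PBE0-D3(BJ)/def2-SVP, 16.4 kcal/mol at PBE0-D3(BJ)/def2-TZVP, 22.8 kcal/mol at ωB97X-D/6-311+G(d,p) and 21.6 kcal/mol at ωB97M-V/def2-TZVP. Each of these can be read against the geometry's own level. To begin with, in electronic energy in the gas phase, the change from B3LYP-D3(BJ)/def2-SVP to PBE0-D3(BJ)/def2-SVP//B3LYP-D3(BJ)/def2-SVP lowers the barrier, counted from the complex of the two partners, by 2.6 kcal/mol. Next to that, in electronic energy in the gas phase, the change from B3LYP-D3(BJ)/def2-SVP to PBE0-D3(BJ)/def2-TZVP//B3LYP-D3(BJ)/def2-SVP lowers the barrier, counted from the complex of the two partners, by 3.4 kcal/mol. In the remaining comparison, in electronic energy in the gas phase, the change from B3LYP-D3(BJ)/def2-SVP to ωB97X-D/6-311+G(d,p)//B3LYP-D3(BJ)/def2-SVP raises the barrier, counted from the complex of the two partners, by 3.0 kcal/mol.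

Solvent comes last. In the polar case, going from the gas phase to a conductor-like polarizable continuum model of acetonitrile at B3LYP-D3(BJ)/def2-SVP, in electronic energy, raises the barrier, counted from the complex of the two partners, by 1.9 kcal/mol. With the second solvent model, going from the gas phase to the SMD (solvation model based on density) continuum model of acetonitrile at B3LYP-D3(BJ)/def2-SVP, in electronic energy, raises the barrier, counted from the complex of the two partners, by 1.6 kcal/mol. Turning to the other solvent, going from the gas phase to a conductor-like polarizable continuum model of toluene at B3LYP-D3(BJ)/def2-SVP, in electronic energy, moves the barrier, counted from the complex of the two partners, by 1.0 kcal/mol, which counts as about the same. With its second model, going from the gas phase to the SMD (solvation model based on density) continuum model of toluene at B3LYP-D3(BJ)/def2-SVP, in electronic energy, moves the barrier, counted from the complex of the two partners, by 0.6 kcal/mol, which counts as about the same.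

Where does the step lead? The path shows a reaction energy in electronic energy between the minima at the two ends of the path at B3LYP-D3(BJ)/def2-SVP in the gas phase that comes to -6.2 kcal/mol. It also shows a reaction energy in electronic energy between the minima at the two ends of the path at ωB97M-V/def2-TZVP//B3LYP-D3(BJ)/def2-SVP in the gas phase that comes to -19.6 kcal/mol.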